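`[CH2:5]=[S+:6][O-:2].CO[CH:1]=[CH2:3]`

Reading the drawing: the methoxy group sits on C1 of the alkene, C3 is that alkene's bare methylene end, and C5 is the methylene end of the dipole, with S6 next to it and O2 on the other side of S6: `[CH2:5]=[S+:6][O-:2].CO[CH:1]=[CH2:3]>>CO[C@H:1]1[CH2:5][S:6][O:2][CH2:3]1`. The step drawn here, read from left to right, is a 1,3-dipolar cycloaddition of a sulfine (a thiocarbonyl oxide) to an alkene. The left side has two molecules. The sulfine is a three-atom chain of C5, S6 and O2, with a double bond between C5 and S6, a formal plus charge on S6 and a formal minus charge on O2. The alkene has its double bond between C1 and C3. The right side has one molecule, a saturated five-membered ring with sulfur and oxygen side by side in it. The new bond C5-C1 forms at one end of the dipole. The new bond O2-C3 forms at the other end. C5-S6 drops to a single bond, and C1-C3 drops to a single bond. Both formal charges are gone on the product side. C1 is a stereocentre in the product, drawn with one defined configuration. In this class two molecules become one; each reaction energy is the difference between the separate, relaxed molecules of the two sides: what the product side has, less what the reactant side has; the geometries, the harmonic frequencies and the energies all come from one level, B3LYP-D3(BJ)/def2-SVP in the gas phase; free energies are for ideal gases at 298.15 K, each species at 1 atm. The correction of this step is +17.7 kcal/mol: its reaction energy is -39.9 kcal/mol in electronic energy and -22.2 kcal/mol in free energy. By itself the entropy term is +13.9 kcal/mol: of two molecules' translation and rotation only one molecule's is left in the product; the remaining +3.8 kcal/mol of the correction comes from zero-point energy and thermal enthalpy. Across all classes, over 22,021 computed steps in which two molecules become one (none larger than 28 non-hydrogen atoms), around a median of +18.1 kcal/mol, four in five of the corrections lie from +16.1 kcal/mol to +19.7 kcal/mol; where no class is known, add 18.1 kcal/mol to the electronic reaction energy and keep a margin of 2.0 kcal/mol. That margin comes from the classes counted, most of them cycloadditions, and does not hold for every class: many steps that join two molecules add only about 15 kcal/mol. The 512 steps counted for this class have their median correction at +18.6 kcal/mol, and four in five of the corrections lie between +17.7 kcal/mol and +19.7 kcal/mol; this step's own correction lies at the lower end of that range. The reaction energy in free energy of a further step of this class is estimated by its electronic reaction energy plus 18.6 kcal/mol, the margin being 1.1 kcal/mol (how far that range reaches from its median); such a margin covers the correction alone and says nothing of how accurate either reaction energy is. This step by the coarser rule: -21.8 kcal/mol, against -22.2 kcal/mol from the calculation, a gap of 0.4 kcal/mol, inside that rule's margin of 2.0 kcal/mol. Worked with the class's median, -39.9 kcal/mol plus 18.6 kcal/mol comes to -21.3 kcal/mol, 0.9 kcal/mol from the computed -22.2 kcal/mol, inside the class's margin of 1.1 kcal/mol; on this step the rule by the count of molecules is the closer of the two. Oxidised sulfur needs a larger basis than def2-SVP. B3LYP-D3(BJ)/def2-SVP puts this step's electronic reaction energy too low: on the same geometries ωB97M-V/def2-TZVP gives -30.6 kcal/mol.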